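`CC(=O)[C:2]#[N+:7][O-:5].c1cncc([CH:1]=[CH2:8])c1`

Student: How high is the barrier for this ring closure, and what does its transition state look like?

Tutor: Let me begin where a forecaster began who had only the drawn structures to go on. The forecaster thought first of a three-atom unit adding across a vinyl group in a single event. It reasoned that the acetyl group on the carbon end would pull the frontier orbitals of that molecule down. The forecaster judged that this should focus the electrophilic character on C2. To the forecaster the oxygen end was the harder terminus, and its overlap with the alkene was expected to develop more slowly. From this the forecaster concluded that the new carbon-carbon contact should be the tighter one at the saddle point, and that the carbon-oxygen contact should be noticeably longer. On the energy, the forecaster argued that an acyl-bearing partner and an aryl-conjugated alkene should pair favourably. It also assumed that attraction between the pyridine ring and the acetyl-bearing molecule would hold the transition state down, so the climb was expected to be low. The forecaster pictured both new contacts as still long and the alkene as hardly changed in shape, and it therefore guessed an early transition state.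

Now the structures themselves. The whole reaction is `CC(=O)[C:2]#[N+:7][O-:5].c1cncc([CH:1]=[CH2:8])c1>>CC(=O)[C:2]1=[N:7][O:5][CH2:8][C@H:1]1c1cccnc1`. For the names, partner A is `CC(=O)[C:2]#[N+:7][O-:5]`, which bears C2, O5 and N7, and partner B is `[CH2:8]=[CH:1]c1cccnc1`, which bears C1 and C8. C2-C1 forms and O5-C8 forms, and with N7 between C2 and O5 the five labelled atoms close a ring of five. In the drawing, C2-N7 goes from triple to double and C1-C8 drops to a single bond. The pyridyl ring stays on C1 and the acetyl group stays on C2, so the two substituents end up on neighbouring ring carbons.

What does the calculation find along the way? According to it, the path runs in one stage. The saddle point it locates has a single imaginary frequency of 395i cm-1 and shows lengths of 2.22 Å for C2-C1 and 2.24 Å for O5-C8 at the transition state. For scale, the finished ring has C2-C1 at 1.53 Å at the product end of the path and O5-C8 at 1.45 Å.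

How much bonding is there at that point? A word on definitions: the charges are IAO charges and the bond orders are of Wiberg's kind, in the IAO basis, at B3LYP-D3(BJ)/def2-SVP. By that count, the bond order of C2-C1 at the transition state, 0.31, and that of O5-C8, 0.26, are about the same. The calculation also reports that on average the two forming bonds stand at 29% of their change in bond order at the transition state, and it gives a synchronicity of 0.93 at the transition state. The old multiple bonds are still there to see, with a C2-N7 bond order of 2.03 at the transition state and a C1-C8 bond order of 1.59.

Which way do the electrons lean? On the orbital side, the gap from the HOMO of partner B to the LUMO of partner A at B3LYP-D3(BJ)/def2-SVP, 4.3 eV, is smaller than the gap from the HOMO of partner A to the LUMO of partner B at B3LYP-D3(BJ)/def2-SVP, 6.1 eV. In charge, the calculation finds that partner A has taken up 0.05 e of charge at the transition state.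

Only now do we need energies, and their convention comes with them: the level is PBE0-D3(BJ)/def2-TZVP//B3LYP-D3(BJ)/def2-SVP in the gas phase and the energies are given in electronic energy, unless something else is named; a barrier is counted from the separated molecules. The calculation gives a barrier of 10.6 kcal/mol in electronic energy above the separated molecules at PBE0-D3(BJ)/def2-TZVP//B3LYP-D3(BJ)/def2-SVP in the gas phase. Beyond the saddle point it gives a reaction energy of -48.2 kcal/mol in electronic energy between the separate, relaxed molecules of the two sides at PBE0-D3(BJ)/def2-TZVP//B3LYP-D3(BJ)/def2-SVP in the gas phase. You may ask how this climb divides between the two molecules. At the level of the geometry, the 19.9 kcal/mol of electronic energy to distort partner A, the 5.5 kcal/mol of electronic energy to distort partner B and the electronic interaction energy of -17.1 kcal/mol between them add up to the barrier of 8.3 kcal/mol in electronic energy above the separated molecules at B3LYP-D3(BJ)/def2-SVP in the gas phase. You may also ask how the choice of functional shows up, and here the same saddle point gives a barrier in electronic energy above the separated molecules in the gas phase of 8.3 kcal/mol at B3LYP-D3(BJ)/def2-SVP, 11.0 kcal/mol at B3LYP-D3(BJ)/def2-TZVP, 13.6 kcal/mol at M06-2X/def2-SVP, 10.0 kcal/mol at ωB97M-V/def2-SVP and 10.6 kcal/mol at PBE0-D3(BJ)/def2-TZVP.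

That leaves the guesses, one at a time. On the carbon-carbon contact: the blind forecast of 2.20 Å for C2-C1 at the transition state came out 0.02 Å too short, which counts as a hit. On the carbon-oxygen contact: the forecast of 2.50 Å for O5-C8 came out 0.26 Å too long. On the height of the climb: the blind forecast of 9.0 kcal/mol for the barrier in electronic energy above the separated molecules at PBE0-D3(BJ)/def2-TZVP//B3LYP-D3(BJ)/def2-SVP in the gas phase came out 1.6 kcal/mol too low, which counts as a hit. On the place of the saddle point along the path: the blind forecast that the transition state would be early holds: the saddle point is early.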